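`Clc1ccccc1[C:1]#[N+:7][O-:8].C1CC1[C:3]#[CH:9]`

Five atoms make up the ring in which the bonds change: C1, N7 and O8 from one partner, C3 and C9 from the other. The reaction as drawn is `Clc1ccccc1[C:1]#[N+:7][O-:8].C1CC1[C:3]#[CH:9]>>Clc1ccccc1-[c:1]1[n:7][o:8][cH:9][c:3]1C1CC1`. As drawn, from left to right, this step is a 1,3-dipolar cycloaddition of a nitrile oxide to an alkyne. One partner carries a chlorophenyl group on C1, and C1 is joined to N7 by a triple bond. N7 bears a formal positive charge, and O8, bonded to N7, bears a formal negative charge. The chlorine sits on the ring carbon next to the one bonded to C1. The other partner is a terminal alkyne: C3 and C9 are joined by a triple bond, C3 carries a cyclopropyl group and C9 carries the hydrogen. Two bonds form, C1-C3 and O8-C9. The drawn product holds a five-membered ring and carries no formal charge. In that ring, the carbon with the cyclopropyl group stands next to the carbon with the chlorophenyl group, and the ring hydrogen stands on the carbon bonded to oxygen.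

Charges are IAO charges and bond orders are Wiberg bond orders in the IAO basis. Three matters are open: how high the barrier is, where the transition state lies, and how far the two forming bonds have come there. Unless something else is named, barriers are counted from the complex of the two partners and given in electronic energy, in the gas phase, at B3LYP-D3(BJ)/def2-SVP. The atoms to look at are the pairs C1, C3 and O8, C9: the point at 1% of the stretch of the path in which the bonds change has an electronic energy at B3LYP-D3(BJ)/def2-SVP in the gas phase of 12.6 kcal/mol above the complex of the two partners, with 2.54 Å for C1-C3 (bond order 0.06), 2.49 Å for O8-C9 (0.06).

How high is the barrier? The computed climb comes out as a barrier of 18.5 kcal/mol at B3LYP-D3(BJ)/def2-SVP in the gas phase, in electronic energy, above the complex of the two partners. Beside it stands a barrier of 20.8 kcal/mol at ωB97M-V/def2-TZVP//B3LYP-D3(BJ)/def2-SVP in the gas phase, in electronic energy, above the complex of the two partners. Where on the path does the transition state lie? The transition state comes at 26% of the stretch of the path in which the bonds change. How far have the two forming bonds come at the transition state? The two forming bonds have made 21% of their change in bond order at the transition state, on average: by that measure (under 40% early, over 60% late) it is early; where it lies on the way, in per cent of the stretch, is another measure. The path runs in one stage.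

C1-C3 and O8-C9 are again the bonds to look at: the point at 97% of the stretch of the path in which the bonds change has an electronic energy at B3LYP-D3(BJ)/def2-SVP in the gas phase of 57.5 kcal/mol below the complex of the two partners, with 1.49 Å for C1-C3 (bond order 1.14), 1.45 Å for O8-C9 (1.06). The path goes on beyond the point at 97% of that stretch: the energy there is still 13.0 kcal/mol above the minimum at the product end of the path. For the step the calculation gives a -70.5 kcal/mol reaction energy at B3LYP-D3(BJ)/def2-SVP in the gas phase, in electronic energy, between the minima at the two ends of the path.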